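An ethyl group and a hydrogen sit on one reacting carbon, and a nitrogen bearing an ethyl and a methyl group sits on the other, in `CC[CH:2]=[N+:4]=[N-:3].CCN(C)[C:1]#[N:7]>>CCN(C)[C:1]1=[N:7][N:3]=[N:4][C@@H:2]1CC`. As drawn, from left to right, this step is a 1,3-dipolar cycloaddition of a diazo compound to a nitrile.

What does the diazo compound bring? In `CC[CH:2]=[N+:4]=[N-:3]` the carbon C2 bears the ethyl group and one hydrogen, and it is doubly bonded to N4. N4 carries the formal positive charge and is doubly bonded to the end nitrogen N3, which carries the formal negative charge. The chain of C2, N4 and N3 is the part of this molecule that reacts.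

What does the nitrile bring? In `CCN(C)[C:1]#[N:7]` the carbon C1 is triply bonded to the end nitrogen N7. The remaining bond of C1 goes to the nitrogen with the ethyl and methyl groups. That nitrogen stands outside the reacting atoms, so C1 and N7 are the two atoms of this molecule that take part.

Which bonds change? Two bonds form: C2-C1 joins the diazo carbon to the nitrile carbon, and N3-N7 joins the two end nitrogens. The C2-N4 bond drops to a single bond, and the C1-N7 bond drops to a double bond. At the saddle point C1, C2, N3, N4 and N7 make up a ring of five atoms.

What is new in the product? The molecule `CC[C@H:2]1[N:4]=[N:3][N:7]=[C:1]1N(C)CC` contains a five-membered ring of two carbons and three nitrogens. C2 now bears a hydrogen, the ethyl group and ring bonds to C1 and N4, which makes it a stereocentre. C1 carries the nitrogen with the ethyl and methyl groups as its substituent outside the ring.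

Electronic energies in the gas phase, barriers from the separated molecules; both levels on geometries from B3LYP-D3(BJ)/def2-SVP. This step's barrier reads 23.1 kcal/mol at B3LYP/def2-SVP and 15.8 kcal/mol at B3LYP-D3(BJ)/def2-SVP, a move by -7.3 kcal/mol. For that change the class's median is -6.6 kcal/mol over 47 steps computed alike; eight of ten lie between -8.7 kcal/mol and -5.2 kcal/mol; this step lies inside that span. What to allow for on a next step of this class computed alike: 2.1 kcal/mol around the barrier at B3LYP/def2-SVP with the class's median added, as in eight of ten or more of these steps. This step's own sum, 16.5 kcal/mol, misses its barrier at B3LYP-D3(BJ)/def2-SVP by 0.7 kcal/mol: within the allowance; with nothing added the two barriers lie 7.3 kcal/mol apart; this step is one of the 47 steps counted.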